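`C1CC1[C:7]#[N+:4][O-:5].C[C:3]1=[CH:1]C1`

The bonds change inside a ring of five atoms: C7, N4 and O5 from `C1CC1[C:7]#[N+:4][O-:5]`, and C3 and C1 from `C[C:3]1=[CH:1]C1`. What has to be read off at the outset is which atom carries what. One molecule has a cyclopropyl group on C7, and its chain of three atoms runs from C7 through N4 to O5, with a positive formal charge on N4 and a negative one on O5. The other is a ring of three carbons with a double bond between C3 and C1: C3 bears the methyl group, C1 bears a hydrogen, and the remaining ring carbon is a methylene group.

The two ends of the chain, C7 and O5, each need a partner in that double bond, and there are two ways to pair them. On the methyl-bearing carbon at carbon path, C7-C3 and O5-C1 form: `C1CC1[C:7]#[N+:4][O-:5].C[C:3]1=[CH:1]C1>>C[C@@:3]12C[C@@H:1]1[O:5][N:4]=[C:7]2C1CC1`. On the methyl-bearing carbon at oxygen path, C7-C1 and O5-C3 form: `C1CC1[C:7]#[N+:4][O-:5].C[C:3]1=[CH:1]C1>>C[C@:3]12C[C@H:1]1[C:7](C1CC1)=[N:4][O:5]2`. On each path two bonds form, C7-N4 drops from a triple to a double bond, and C3-C1 drops to a single bond. The two products hold the same atoms; what separates them is whether O5 is bonded to C1 or to C3.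

That leaves several things to be known. How far apart are the reacting atoms at each transition state? How far have the new bonds come there? How high is each barrier? And in what do the two transition states differ, apart from the pairing of the atoms?

A statement on progress needs a yardstick: by bond order is meant the Wiberg bond order in the IAO basis, at B3LYP-D3(BJ)/def2-SVP. Take the pairing that joins C7 to C3. The optimised structure has lengths of 2.30 Å for C7-C3 and 2.37 Å for O5-C1 at the transition state of the methyl-bearing carbon at carbon path. Distances are one thing, bonding across them another, and the second needs its own number: on average the two forming bonds stand at 21% of their change in bond order.

Now the same two questions for the pairing that joins C7 to C1. In the calculation this saddle point has lengths of 2.27 Å for C7-C1 and 2.45 Å for O5-C3 at the transition state of the methyl-bearing carbon at oxygen path, and on average the two forming bonds stand at 19% of their change in bond order.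

The height of each saddle point is the next thing to know, and an energy means something only once its convention is stated. What follows is electronic energy at ωB97M-V/def2-TZVP on geometries from B3LYP-D3(BJ)/def2-SVP in the gas phase wherever nothing else is named, with each barrier counted from the separated molecules. How high, then, does each path go, and how wide is the gap between them? Setting the two transition states side by side, going from the methyl-bearing carbon at carbon path to the methyl-bearing carbon at oxygen path lowers the barrier in electronic energy above the separated molecules at ωB97M-V/def2-TZVP//B3LYP-D3(BJ)/def2-SVP in the gas phase by 2.0 kcal/mol, from 11.8 kcal/mol to 9.8 kcal/mol. With both barriers in place, the methyl-bearing carbon at oxygen path is favoured over the methyl-bearing carbon at carbon path, of the paths computed.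

What sets the two transition states apart? A sceptic takes this one question at a time. Where does each stand along its path? The transition state is early in both paths. Has one of them made further progress in bonding? The mean share of their change in bond order that the two forming bonds have made at the transition state of the methyl-bearing carbon at carbon path, 21%, and that at the transition state of the methyl-bearing carbon at oxygen path, 19%, are about the same. And how evenly are the two forming bonds shared out at each saddle point? For that the measure is the synchronicity, and the synchronicity at the transition state of the methyl-bearing carbon at oxygen path, 0.85, is smaller than that at the transition state of the methyl-bearing carbon at carbon path, 0.91.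

What of the far end of each path, the products themselves? The reaction energy in electronic energy between the separate, relaxed molecules of the two sides at ωB97M-V/def2-TZVP//B3LYP-D3(BJ)/def2-SVP in the gas phase on the methyl-bearing carbon at carbon path, -72.7 kcal/mol, is higher than that on the methyl-bearing carbon at oxygen path, -74.7 kcal/mol.

One last check remains: what does the method that produced the geometries give for the two barriers? The barrier in electronic energy above the separated molecules at B3LYP-D3(BJ)/def2-SVP in the gas phase on the methyl-bearing carbon at carbon path, 7.8 kcal/mol, is higher than that on the methyl-bearing carbon at oxygen path, 6.0 kcal/mol.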